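`C[C:5]1=[CH:6][C@H:8](Br)[O:4]1`

What is the barrier of this step, and how does the number move with its starting point, level of theory and medium?

In the reactant, C5 carries a methyl group, C6 carries one hydrogen, and C8 carries a bromine atom and one hydrogen. O4 is bonded to both C5 and C8, and C8 is drawn as a stereocentre. The molecule holds a ring of four atoms. The step is drawn as `C[C:5]1=[CH:6][C@H:8](Br)[O:4]1>>C[C:5](/[CH:6]=[CH:8]/Br)=[O:4]`.

As drawn, from left to right, this step is a four-electron ring opening of a 2H-oxete.

Reading the two structures against each other, O4-C8 breaks. O4-C5 rises to a double bond, C6-C8 rises to a double bond, and C5-C6 drops to a single bond. The methyl group stays on C5 and the bromine atom stays on C8, while the ring of the reactant is gone. One molecule enters the step, and one leaves it, so the count involves a single species at each end.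

How high is the saddle point between these two structures? From which point on the energy surface is that height counted? How far does the figure move when the same geometries meet other levels, and how far when a medium surrounds them?

What follows is electronic energy at ωB97M-V/def2-TZVP on geometries from B3LYP-D3(BJ)/def2-SVP in the gas phase wherever nothing else is named, with each barrier counted from the reactant at its lowest located minimum. For this step the calculation has a 24.2 kcal/mol barrier in electronic energy above the reactant at its lowest located minimum at ωB97M-V/def2-TZVP//B3LYP-D3(BJ)/def2-SVP in the gas phase.

What about the minimum that the path itself reaches at its reactant end? That starting point carries a 24.2 kcal/mol barrier in electronic energy above the minimum at the reactant end of the path at ωB97M-V/def2-TZVP//B3LYP-D3(BJ)/def2-SVP in the gas phase.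

Now the level of theory, with the geometries held as they are. The barrier in electronic energy above the reactant at its lowest located minimum in the gas phase, always with the saddle point and the minima on both sides as optimised at B3LYP-D3(BJ)/def2-SVP, comes to 20.4 kcal/mol at B3LYP-D3(BJ)/def2-SVP, 20.6 kcal/mol at B3LYP/6-31G(d), 27.6 kcal/mol at M06-2X/6-31G(d), 25.2 kcal/mol at ωB97X-D/def2-SVP and 24.2 kcal/mol at ωB97M-V/def2-TZVP.

Each of these levels also has a shift of its own against the level of the geometries. In the first comparison, going from B3LYP-D3(BJ)/def2-SVP to B3LYP/6-31G(d)//B3LYP-D3(BJ)/def2-SVP, in electronic energy in the gas phase, moves the barrier, counted from the reactant at its lowest located minimum, by 0.1 kcal/mol, which counts as about the same. In the second, going from B3LYP-D3(BJ)/def2-SVP to M06-2X/6-31G(d)//B3LYP-D3(BJ)/def2-SVP, in electronic energy in the gas phase, raises the barrier, counted from the reactant at its lowest located minimum, by 7.2 kcal/mol. In the third, going from B3LYP-D3(BJ)/def2-SVP to ωB97X-D/def2-SVP//B3LYP-D3(BJ)/def2-SVP, in electronic energy in the gas phase, raises the barrier, counted from the reactant at its lowest located minimum, by 4.8 kcal/mol.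

What does a continuum medium do to the count? Going from the gas phase to a conductor-like polarizable continuum model of acetonitrile at B3LYP-D3(BJ)/def2-SVP, in electronic energy, moves the barrier, counted from the reactant at its lowest located minimum, by 0.0 kcal/mol, which counts as about the same. Beside it, going from the gas phase to the SMD (solvation model based on density) continuum model of acetonitrile at B3LYP-D3(BJ)/def2-SVP, in electronic energy, moves the barrier, counted from the reactant at its lowest located minimum, by 0.4 kcal/mol, which counts as about the same. With the other solvent, going from the gas phase to a conductor-like polarizable continuum model of toluene at B3LYP-D3(BJ)/def2-SVP, in electronic energy, moves the barrier, counted from the reactant at its lowest located minimum, by 0.0 kcal/mol, which counts as about the same. Beside that, going from the gas phase to the SMD (solvation model based on density) continuum model of toluene at B3LYP-D3(BJ)/def2-SVP, in electronic energy, moves the barrier, counted from the reactant at its lowest located minimum, by 0.3 kcal/mol, which counts as about the same.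

Where does the step lead? The path ends at the open chain `CC(=O)/C=C/Br`.

The step has a -23.3 kcal/mol reaction energy in electronic energy between the minima at the two ends of the path at ωB97M-V/def2-TZVP//B3LYP-D3(BJ)/def2-SVP in the gas phase.

The opening carries a -27.3 kcal/mol reaction energy in electronic energy between the minima at the two ends of the path at B3LYP-D3(BJ)/def2-SVP in the gas phase.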